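In `C1CC1[N+:1](=[CH2:8])[O-:6]`, N1 carries a cyclopropyl group and is bonded to the methylene carbon C8 and to the oxygen O6. N1 bears the positive formal charge and O6 the negative one. In `CO[C:5](C)=[CH2:9]`, C5 bears a methoxy group and a methyl group, and its double bond runs to the methylene end C9. The step as drawn is `C1CC1[N+:1](=[CH2:8])[O-:6].CO[C:5](C)=[CH2:9]>>CO[C@:5]1(C)[CH2:8][N:1](C2CC2)[O:6][CH2:9]1`.

The step drawn here, read from left to right, is a 1,3-dipolar cycloaddition of a nitrone to an alkene.

Which bonds change? C8-C5 and O6-C9 are the new bonds. C5-C9 drops to a single bond, and so does C8-N1. The product `CO[C@@:5]1(C)[CH2:9][O:6][N:1](C2CC2)[CH2:8]1` holds a five-membered ring of C5, C8, N1, O6 and C9. The transition state is the exo one, with methyl as the reference group.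

How hard should the climb be? The forecaster judged the dipole compact and fairly reactive. The forecaster reasoned that the methoxy group on the alkene would lower the barrier somewhat. It expected the quaternary carbon formed at C5 to raise the barrier again.

What should the step release? The forecaster reasoned that trading two pi bonds for two sigma bonds in a new ring would be strongly exothermic. It expected the quaternary centre and the lost conjugation of the alkene to reduce that gain somewhat.

How high is the saddle point? The level is ωB97M-V/def2-TZVP//B3LYP-D3(BJ)/def2-SVP in the gas phase, the energies are given in electronic energy and a barrier is counted from the separated molecules, unless something else is named. The climb comes out as a 23.1 kcal/mol barrier at ωB97M-V/def2-TZVP//B3LYP-D3(BJ)/def2-SVP in the gas phase, in electronic energy, above the separated molecules. The blind forecast of 12.0 kcal/mol for the barrier in electronic energy above the separated molecules at ωB97M-V/def2-TZVP//B3LYP-D3(BJ)/def2-SVP in the gas phase came out 11.1 kcal/mol too low.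

From where is that climb counted? The two partners also form a complex at the reactant end of the path. The calculation has a 27.7 kcal/mol barrier at ωB97M-V/def2-TZVP//B3LYP-D3(BJ)/def2-SVP in the gas phase, in electronic energy, above the complex of the two partners. The two zeros can also be compared on the level of the geometries. Counted from the complex of the two partners the barrier in electronic energy at B3LYP-D3(BJ)/def2-SVP in the gas phase is 6.6 kcal/mol higher than counted from the separated molecules. One caution: in a basis of this size each partner borrows the other's basis functions once the two are close, which lowers the complex and the transition state by a few kcal/mol against the separated molecules (basis-set superposition).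

What happens when the structures stay and the method changes? With the saddle point and the minima on both sides kept as optimised at B3LYP-D3(BJ)/def2-SVP, the barrier in electronic energy above the separated molecules in the gas phase comes to 17.9 kcal/mol at B3LYP-D3(BJ)/def2-SVP, 22.2 kcal/mol at M06-2X/6-311+G(d,p), 24.5 kcal/mol at M06-2X/def2-TZVP, 16.9 kcal/mol at PBE0-D3(BJ)/def2-SVP and 23.1 kcal/mol at ωB97M-V/def2-TZVP. Two of these entries can be set against the result of the geometry's own method. Set against B3LYP-D3(BJ)/def2-SVP, M06-2X/6-311+G(d,p)//B3LYP-D3(BJ)/def2-SVP raises the barrier, counted from the separated molecules, by 4.3 kcal/mol; both barriers are in electronic energy in the gas phase. Set against B3LYP-D3(BJ)/def2-SVP, M06-2X/def2-TZVP//B3LYP-D3(BJ)/def2-SVP raises the barrier, counted from the separated molecules, by 6.6 kcal/mol; both barriers are in electronic energy in the gas phase.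

Where does the step lead? The path has a -18.0 kcal/mol reaction energy at ωB97M-V/def2-TZVP//B3LYP-D3(BJ)/def2-SVP in the gas phase, in electronic energy, between the minima at the two ends of the path. Its counterpart is a -12.2 kcal/mol reaction energy at B3LYP-D3(BJ)/def2-SVP in the gas phase, in electronic energy, between the minima at the two ends of the path. The full step has a -27.5 kcal/mol reaction energy at ωB97M-V/def2-TZVP//B3LYP-D3(BJ)/def2-SVP in the gas phase, in electronic energy, between the separate, relaxed molecules of the two sides. Concerning that last quantity, the blind forecast of -31.0 kcal/mol for the reaction energy in electronic energy between the separate, relaxed molecules of the two sides at ωB97M-V/def2-TZVP//B3LYP-D3(BJ)/def2-SVP in the gas phase came out 3.5 kcal/mol too low.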